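The question is how high the barrier is for the loss of sulfur dioxide from `C[Si](C)(C)C[C@H:5]1[CH:7]=[CH:4][CH2:1][S:2]1(=O)=O`, how far the two carbon-sulfur bonds have stretched at the transition state, and what kind of transition state this is.

The forecaster could see the structures, the bonds that change, the level and the medium, and it could see no number of the calculation. As drawn, the reactant is a five-membered ring of S2, C1, C4, C7 and C5. S2 carries two doubly bonded oxygen atoms. C5 carries a trimethylsilylmethyl group and one hydrogen, C1 is a methylene carbon, and C7 and C4 share the double bond of the ring. The products are sulfur dioxide and the diene `[CH2:1]=[CH:4]/[CH:7]=[CH:5]/C[Si](C)(C)C`. C5-S2 breaks and C1-S2 breaks. C7-C4 drops to a single bond. C5-C7 rises to a double bond, and C4-C1 rises to a double bond.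

The forecaster judged that C5 would hold the weaker bond to sulfur, since it saw a secondary carbon at C5 and a primary one at C1. The forecaster reasoned that a silicon atom beta to C5 would help that bond to stretch. It expected C5-S2 to be stretched considerably more than C1-S2 at the transition state. The forecaster thought that the same help would bring the barrier somewhat below that of the unsubstituted ring. The forecaster pictured the diene as already forming while the two carbon-sulfur bonds would be only partly broken. It concluded that the transition state should be central.

Now the calculation, beginning with the two bonds to sulfur. Take the bond at the substituted carbon. The optimised path has C5-S2 measuring 1.86 Å at the reactant end of the path and C5-S2 measuring 2.47 Å at the transition state. The forecast of 2.40 Å for C5-S2 came out 0.07 Å too short, which counts as a hit.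

The methylene end of the ring shows C1-S2 measuring 1.84 Å at the reactant end of the path and C1-S2 measuring 2.03 Å at the transition state. The forecast of 2.15 Å for C1-S2 came out 0.12 Å too long, which counts as a hit.

The bonds can also be followed through their electron sharing. By bond order is meant the Wiberg bond order in the IAO basis, by charge the IAO charge, at B3LYP-D3(BJ)/def2-SVP. The two bonds to sulfur show C5-S2 with a bond order of 0.29 at the transition state and C1-S2 with a bond order of 0.55. The carbon chain of the forming diene has C5-C7 with a bond order of 1.31, C4-C1 with a bond order of 1.22 and C7-C4 with a bond order of 1.59. C5-S2 has made 61% of its change in bond order, and C1-S2 has made 29% of its change in bond order. On average the two breaking bonds stand at 45% of their change in bond order. The blind forecast that the transition state would be central holds: this is a central transition state. The path runs in one stage.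

The charges belong to the same picture of the departing sulfur. The atom S2 carries a charge of 1.89 e on S2 at the reactant end of the path and a charge of 1.53 e on S2 at the transition state. The substituted carbon has a charge of -0.27 e on C5 at the reactant end of the path and a charge of -0.11 e on C5 at the transition state. The methylene carbon has a charge of -0.44 e on C1 at the reactant end of the path and a charge of -0.38 e on C1 at the transition state.

The energies remain. Energies are given in electronic energy with zero-point energy at ωB97M-V/def2-TZVP//B3LYP-D3(BJ)/def2-SVP in the gas phase, unless something else is named, and a barrier is counted from the reactant at its lowest located minimum. For the step to the diene and sulfur dioxide, the calculation arrives at a 12.2 kcal/mol reaction energy in electronic energy with zero-point energy between the separate, relaxed molecules of the two sides at ωB97M-V/def2-TZVP//B3LYP-D3(BJ)/def2-SVP in the gas phase. On the height of the climb, the calculation gives a barrier in electronic energy with zero-point energy above the reactant at its lowest located minimum at ωB97M-V/def2-TZVP//B3LYP-D3(BJ)/def2-SVP in the gas phase that comes to 29.0 kcal/mol. The blind forecast of 28.0 kcal/mol for the barrier in electronic energy with zero-point energy above the reactant at its lowest located minimum at ωB97M-V/def2-TZVP//B3LYP-D3(BJ)/def2-SVP in the gas phase came out 1.0 kcal/mol too low, which counts as a hit.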